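Look at the step as drawn: `O=C1CC/[N+:2](=[CH:8]/C2CCC2)[N-:5]1.C[CH:6]=[O:9]>>C[C@H:6]1[C@@H:8](C2CCC2)[N:2]2CCC(=O)[N:5]2[O:9]1`. What sits on or next to the reacting atoms? The left-hand molecule has a five-membered ring that holds a carbonyl group and two methylene groups. Its two ring nitrogens, N2 and N5, are bonded to each other. N2 bears the positive charge and a methylene neighbour, while N5 bears the negative charge and has the carbonyl group beside it. Outside the ring, C8 is double-bonded to N2 and carries a cyclobutyl group. In the partner, C6 carries a methyl group and is double-bonded to O9.

Which bonds have to change? Two new bonds form, C8-C6 and N5-O9. C8-N2 drops to a single bond, and C6-O9 drops to a single bond.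

The step drawn here, read from left to right, is a 1,3-dipolar cycloaddition of an azomethine imine to a carbonyl group. This way round is one of two ways in which these two partners could add; calculation alone does not settle which way such partners take in an experiment.

The saddle point of this step has the exo shape, with the methyl group on C6 pointing away from N2. It was located, like the minima on both sides, at B3LYP-D3(BJ)/def2-SVP in gas phase. Every other level here is a single point on those geometries. How high is the barrier, and what does each other level do to it? We need a convention for that. Unless something else is named, an energy here is an electronic energy at B3LYP-D3(BJ)/def2-SVP in the gas phase and a barrier is counted from the separated molecules.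

Take a different basis set with the same functional: with B3LYP-D3(BJ)/def2-SVP as the reference, B3LYP-D3(BJ)/6-31G(d)//B3LYP-D3(BJ)/def2-SVP gives a barrier, counted from the separated molecules, that is 1.4 kcal/mol lower, in electronic energy in the gas phase. Now take a different functional and a different basis set: with B3LYP-D3(BJ)/def2-SVP as the reference, M06-2X/def2-TZVP//B3LYP-D3(BJ)/def2-SVP gives a barrier, counted from the separated molecules, that is 6.1 kcal/mol higher, in electronic energy in the gas phase.

And the barriers themselves? Level after level on the same structures (the saddle point and the minima on both sides, from B3LYP-D3(BJ)/def2-SVP), the barrier in electronic energy above the separated molecules in the gas phase reads 21.2 kcal/mol at B3LYP-D3(BJ)/def2-SVP, 19.8 kcal/mol at B3LYP-D3(BJ)/6-31G(d) and 27.3 kcal/mol at M06-2X/def2-TZVP.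

What about the energy between the two sides of the step? You start from a reaction energy of 13.0 kcal/mol at B3LYP-D3(BJ)/def2-SVP in the gas phase, in electronic energy, between the separate, relaxed molecules of the two sides. Next stands a reaction energy of 12.6 kcal/mol at B3LYP-D3(BJ)/6-31G(d)//B3LYP-D3(BJ)/def2-SVP in the gas phase, in electronic energy, between the separate, relaxed molecules of the two sides. Then comes a reaction energy of 11.9 kcal/mol at M06-2X/def2-TZVP//B3LYP-D3(BJ)/def2-SVP in the gas phase, in electronic energy, between the separate, relaxed molecules of the two sides.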